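Which bonds have to be made and which broken, by atom label, when `C[C:6]#[N+:4][N-:7]/[C:3](C)=[N:9]/c1ccccc1>>C[c:6]1[n:4][n:7][c:3](C)[n:9]1-c1ccccc1` runs from left to right?

As drawn, from left to right, this step is a ring closure of an N-imidoyl nitrile imine to a 4H-1,2,4-triazole.

One bond has to be made, C6-N9, and it is the only new link between atoms in the drawing. No link between atoms has to be broken outright; the other changes lie in the multiplicity of bonds already there. On the left stands one open-chain molecule. Its nitrile imine part runs from C6 through N4 to N7, with a triple bond C6-N4, a formal positive charge on N4 and a formal negative charge on N7. N7 is attached to the imidoyl carbon C3, and C3 carries a double bond to N9. C6 bears a methyl group, C3 a second methyl group and N9 a phenyl group. On the right stands one molecule as well, a five-membered ring of C6, N4, N7, C3 and N9, closed by C6-N9 and carrying neither formal charge. Drawn with localised double bonds, the triple bond C6-N4 becomes a double bond, N7-C3 rises to a double bond and C3-N9 drops to a single bond.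

In this class one molecule becomes another; a single level serves throughout, B3LYP-D3(BJ)/def2-SVP in the gas phase, for geometries and harmonic frequencies too; for both reaction energies the reactant side's energy is taken off the product side's: a difference between the reactant and the product, each at its lowest located minimum; each species counts as an ideal gas at 1 atm, 298.15 K. The electronic reaction energy of this step, -52.0 kcal/mol, becomes -47.5 kcal/mol in free energy: the correction amounts to +4.5 kcal/mol. Of this correction +1.2 kcal/mol is zero-point energy and thermal enthalpy and +3.3 kcal/mol the entropy term. Whatever the class, over 14,077 computed steps in which one molecule becomes another, the largest with 26 non-hydrogen atoms, 0.0 kcal/mol is the median correction, and from -1.7 kcal/mol to +2.8 kcal/mol lie four in five; a step of an unknown class can go by its electronic reaction energy alone, give or take 2.8 kcal/mol. Among 33 counted steps of this class the median correction is +4.6 kcal/mol; +4.1 kcal/mol to +6.1 kcal/mol holds four in five; this step lies inside that range. To estimate the reaction energy in free energy of a further step of this class, add 4.6 kcal/mol to its electronic reaction energy and allow 1.5 kcal/mol, that range's farthest reach from its median; such a margin covers the correction alone and says nothing of how accurate either reaction energy is. Here the rule by the count of molecules leaves -52.0 kcal/mol as it stands, and the calculation gives -47.5 kcal/mol: a gap of 4.5 kcal/mol, outside that rule's margin of 2.8 kcal/mol. Worked with the class's median, -52.0 kcal/mol plus 4.6 kcal/mol comes to -47.4 kcal/mol, 0.1 kcal/mol from the computed -47.5 kcal/mol, inside the class's margin of 1.5 kcal/mol; the nearer estimate is the class's. On the same geometries the more reliable ωB97M-V/def2-TZVP gives this step an electronic reaction energy of -59.3 kcal/mol.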